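Start with what the drawing shows. The ring compound `O=C1CC[N+:1](=[CH2:6])[N-:4]1` has a methylene end, C6, double-bonded to the positively charged N1, and its other end is N4, which sits next to the ring carbonyl. The alkyne `COC[C:2]#[CH:5]` has a bare hydrogen on C5 and the methoxymethyl group on C2. The reaction as drawn is `O=C1CC[N+:1](=[CH2:6])[N-:4]1.COC[C:2]#[CH:5]>>COC[C:2]1=[CH:5][N:4]2C(=O)CC[N:1]2[CH2:6]1`, and the two new bonds are C6-C2 and N4-C5. C6-N1 drops to a single bond, and C2-C5 drops from a triple to a double bond. Swap the alkyne for `FC(F)(F)[C:2]#[CH:5]` and the trifluoromethyl group stands on C2 in place of the methoxymethyl group. Everything else stays as it was. The one group that changes sits directly on C2, an atom that gains a bond.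

The forecaster pictured a filled orbital of the electron-rich ring compound feeding the empty orbital of the alkyne. The forecaster reasoned that the trifluoromethyl group would drain electrons from the triple bond and would bring that empty orbital closer in energy. The methoxymethyl group should do little to the triple bond, and the orbital gap should stay wider. The forecaster expected the trifluoromethyl member to have the lower barrier, and it guessed a size for the gap between the two.

What follows is electronic energy at ωB97M-V/def2-TZVP on geometries from B3LYP-D3(BJ)/def2-SVP in the gas phase, with each barrier counted from the separated molecules, wherever nothing else is named. On the order of the two barriers, the blind forecast that the trifluoromethyl member would have the lower barrier holds: the barrier in electronic energy above the separated molecules at ωB97M-V/def2-TZVP//B3LYP-D3(BJ)/def2-SVP in the gas phase for the methoxymethyl member, 8.4 kcal/mol, is higher than that for the trifluoromethyl member, 3.7 kcal/mol. The blind forecast of 3.0 kcal/mol for the gap by which the trifluoromethyl member would lie below the other, both barriers taken in electronic energy above the separated molecules at ωB97M-V/def2-TZVP//B3LYP-D3(BJ)/def2-SVP in the gas phase, came out 1.7 kcal/mol too small, which counts as a hit. For the change of group itself, the barrier in electronic energy above the separated molecules at ωB97M-V/def2-TZVP//B3LYP-D3(BJ)/def2-SVP in the gas phase of the methoxymethyl member lies 4.7 kcal/mol above that of the trifluoromethyl member. A second pair of barriers stands beside these: the barrier in electronic energy above the separated molecules at B3LYP-D3(BJ)/def2-SVP in the gas phase for the methoxymethyl member, 3.7 kcal/mol, is higher than that for the trifluoromethyl member, -0.4 kcal/mol.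

Now the transition states. By bond order is meant the Wiberg bond order in the IAO basis, by charge the IAO charge, at B3LYP-D3(BJ)/def2-SVP. The trifluoromethyl group stands on C2. The bond to ask about next is C6-C2. C6-C2 at the transition state of the trifluoromethyl member, 2.26 Å, is longer than that bond at the transition state of the methoxymethyl member, 2.20 Å. The other new bond, at C5, comes in at N4-C5 at 2.23 Å at the transition state of the methoxymethyl member, beside N4-C5 at 2.20 Å at the transition state of the trifluoromethyl member. On how evenly the bonds form, at the transition state of the trifluoromethyl member, C6-C2 and N4-C5 are about equally far along. For the position along the path, the transition state is early in both members. At the product end of the step, the reaction energy in electronic energy between the separate, relaxed molecules of the two sides at ωB97M-V/def2-TZVP//B3LYP-D3(BJ)/def2-SVP in the gas phase for the methoxymethyl member, -60.6 kcal/mol, is higher than that for the trifluoromethyl member, -66.4 kcal/mol.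

Charges on the reacting atoms are next. On the ring compound, the two members are about the same in the charge on C6 and the charge on N4, all at the transition state. On the alkyne, start at the carbon that carries the group: the charge on C2 at the transition state of the trifluoromethyl member, -0.16 e, is more negative than that at the transition state of the methoxymethyl member, -0.11 e. At the other alkyne carbon, the charge on C5 at the transition state of the methoxymethyl member, -0.17 e, is more negative than that at the transition state of the trifluoromethyl member, -0.12 e.

Does the charge on C5 go along with the barrier here?

In this pair the lower barrier in electronic energy above the separated molecules at ωB97M-V/def2-TZVP//B3LYP-D3(BJ)/def2-SVP in the gas phase goes with the less negative charge on C5 at the transition state.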